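`c1c2c(cc(OC(F)(F)F)c1)sc(n2)NC(=O)Nc1[c:8]c(OC[CH:4]=[CH2:2])c(cc1)OC`

C2-C8 is the one bond drawn as forming in `c1c2c(cc(OC(F)(F)F)c1)sc(n2)NC(=O)Nc1[c:8]c(OC[CH:4]=[CH2:2])c(cc1)OC>>[CH:4]1[CH2:2][c:8]2c(NC(Nc3sc4c(n3)ccc(OC(F)(F)F)c4)=O)ccc(c2OC1)OC`, and no bond is drawn as breaking. C2-C4 drops to a single bond.

The change drawn is an attack of an aryl radical on an allyl group that closes a six-membered ring.

Which groups stand next to the reacting atoms? C8 lies in the benzene ring between the carbon bearing the urea nitrogen and the carbon bearing the allyl oxygen. A methoxy group sits on the ring carbon beside that allyl oxygen. C4 is joined to the methylene group on the oxygen, and C2 is the terminal methylene carbon of the double bond. In the product, C4 carries the unpaired electron.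

What does the double bond look like before anything happens to it? The alkene appears with C2-C4 at 1.32 Å in the path's first minimum.

How close do C2 and C8 come at the transition state, and how much has the double bond stretched there? The optimised structure has C2-C8 at 2.31 Å at the saddle, beside C2-C4 of length 1.35 Å in the transition state.

What do these two bonds look like once the new ring is closed? The ring shows C2-C8 measuring 1.51 Å at the end of the path, beside C2-C4 at 1.48 Å at the product end.

How high is the barrier to this closure, and where does the step finish? For the energies, the measure is gas-phase electronic energy, from the minimum on the reactant side. The energies and structures were computed with OrbMol v2, a neural network potential. The calculation puts the closure at a 6.6 kcal/mol barrier. For the step as a whole, the answer is a reaction energy of -38.8 kcal/mol from start to end of the path. The barrier belongs to a single starting conformer. The potential stands in for ωB97M-V in def2-TZVPD.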